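Which bonds have to be made and broken in `C[C:4](/[CH:9]=[N:1]/c1cccc(C(F)(F)F)c1)=[N+:7]=[N-:2]>>C[c:4]1[cH:9][n:1](-c2cccc(C(F)(F)F)c2)[n:2][n:7]1`? The drawing has one bond to make, N1-N2, and none to break. The step drawn here, read from left to right, is a ring closure of an alpha-diazoimine to a 1,2,3-triazole.

What does the reactant hold at its reacting atoms? The molecule `C[C:4](/[CH:9]=[N:1]/c1cccc(C(F)(F)F)c1)=[N+:7]=[N-:2]` is an open chain of five reacting atoms in the sequence N2, N7, C4, C9, N1. N2 is the terminal nitrogen of the diazo group and carries the formal negative charge. N7 is the central nitrogen of that group, carries the formal positive charge, and is drawn with double bonds to N2 and to C4. C4 also bears a methyl group and is joined by a single bond to C9. C9 bears one hydrogen and a double bond to N1, the imine nitrogen. N1 bears a benzene ring, which has a trifluoromethyl group meta to the nitrogen.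

Where can a ring close? N1 and N2 stand at the two ends of the chain, so a bond between them closes a ring of all five atoms.

What is new in the product? In `C[c:4]1[cH:9][n:1](-c2cccc(C(F)(F)F)c2)[n:2][n:7]1`, N1-N2 is the new bond of a five-membered ring. N1-C9 and C4-N7 drop to single bonds, and C9-C4 rises to a double bond. N1 now bears the substituted benzene ring, C9 and N2, and the drawing has no formal charge left on N2 or N7.

Electronic energies in the gas phase, barriers from the minimum at the reactant end of the path; both levels on geometries from B3LYP-D3(BJ)/def2-SVP. This step's barrier is 11.4 kcal/mol at M06-2X/def2-TZVP and 9.1 kcal/mol at ωB97M-V/def2-TZVP: it moves by -2.3 kcal/mol. The class's own record, 35 steps computed alike: a median move of -2.2 kcal/mol, eight of ten from -2.4 kcal/mol to -2.2 kcal/mol: this step lies inside that span. The barrier at ωB97M-V/def2-TZVP of a next step computed alike is estimated by its barrier at M06-2X/def2-TZVP with the class's median added, give or take 0.2 kcal/mol: eight of ten or more of the counted steps lay inside. If nothing is added, this step's barrier at M06-2X/def2-TZVP is 2.3 kcal/mol off the one at ωB97M-V/def2-TZVP; the sum with the median, 9.2 kcal/mol, is 0.1 kcal/mol off, within the allowance. The 35 steps counted include this step.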